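The bond to be made in `COC[C:7](/[CH:4]=[CH:3]\[CH:5]=[CH:6]\C)=[C:1]=O>>COC[C:7]1=[CH:4][CH:3]=[CH:5][C@H:6](C)[C:1]1=O` is C1-C6, and no bond is drawn as broken outright. The six carbon atoms involved lie in one open chain, read as C1, C7, C4, C3, C5, C6, so the two ends of that chain are joined when C1-C6 forms. C1 is the ketene carbon, double-bonded to both oxygen and C7. C6 stands at the other end of the chain and bears the methyl group, while C7 bears the methoxymethyl group. The drawing also moves the double bonds. C7-C4 rises to a double bond, and so does C3-C5. C1-C7 drops to a single bond, as do C4-C3 and C5-C6. C1 keeps its oxygen as a ketone carbonyl, and C6 ends up bonded to hydrogen, the methyl group, C1 and C5. The product has a six-membered ring of carbon atoms.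

As drawn, from left to right, this step is a six-electron ring closure of a dienylketene to a cyclohexa-2,4-dienone.

How high is the barrier on the way from the open chain to the ring? Does that question have one number as its answer, and what does each number stand for? How far does the number move when the structures stay the same and their energies are evaluated differently?

Every barrier quoted needs its conventions. Energies are given in electronic energy at ωB97M-V/def2-TZVP//B3LYP-D3(BJ)/def2-SVP in the gas phase, unless something else is named, and a barrier is counted from the reactant at its lowest located minimum. On this footing, the step has a 10.7 kcal/mol barrier in electronic energy above the reactant at its lowest located minimum at ωB97M-V/def2-TZVP//B3LYP-D3(BJ)/def2-SVP in the gas phase.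

Now the structures stay fixed and the method of evaluating their energies changes. With the saddle point and the minima on both sides kept as optimised at B3LYP-D3(BJ)/def2-SVP, the barrier in electronic energy above the reactant at its lowest located minimum in the gas phase comes to 8.0 kcal/mol at B3LYP-D3(BJ)/def2-SVP, 11.3 kcal/mol at M06-2X/def2-TZVP, 7.0 kcal/mol at PBE0-D3(BJ)/def2-SVP, 11.8 kcal/mol at ωB97X-D/def2-TZVP and 10.7 kcal/mol at ωB97M-V/def2-TZVP. All of these numbers describe one saddle point. The shifts are counted against the level that produced the geometries. Set against B3LYP-D3(BJ)/def2-SVP, M06-2X/def2-TZVP//B3LYP-D3(BJ)/def2-SVP raises the barrier, counted from the reactant at its lowest located minimum, by 3.3 kcal/mol, both in electronic energy in the gas phase. Set against B3LYP-D3(BJ)/def2-SVP, ωB97X-D/def2-TZVP//B3LYP-D3(BJ)/def2-SVP raises the barrier, counted from the reactant at its lowest located minimum, by 3.8 kcal/mol, both in electronic energy in the gas phase.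

Beyond the saddle point, the path ends at `COCC1=CC=C[C@H](C)C1=O`. The step shows a -29.0 kcal/mol reaction energy in electronic energy between the minima at the two ends of the path at ωB97M-V/def2-TZVP//B3LYP-D3(BJ)/def2-SVP in the gas phase. The same path has a -28.9 kcal/mol reaction energy in electronic energy between the minima at the two ends of the path at B3LYP-D3(BJ)/def2-SVP in the gas phase.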